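In `C[C:6]#[N+:4][N-:9][C:8](F)=[CH2:5]>>C[C:6]1=[N:4][N:9]=[C:8](F)[CH2:5]1`, the one bond to make is C6-C5, and nothing has to break outright. The step drawn here, read from left to right, is a 1,5-electrocyclisation of an N-vinyl nitrile imine. The reactant is an open chain: C6 is triple-bonded to N4, N4 singly bonded to N9, N9 singly bonded to C8, and C8 double-bonded to C5, with a formal plus charge on N4 and a formal minus charge on N9. The product is an uncharged five-membered ring of two neighbouring nitrogens and three carbons. On the product side, C6-N4 is a double bond, N9-C8 rises to a double bond, and C8-C5 drops to a single bond. At the new bond, C6 carries a methyl group and C5 is a methylene end with two hydrogens; the fluorine sits on C8, the neighbour of C5. The geometries come from B3LYP-D3(BJ)/def2-SVP and stay the same at both levels; all energies are electronic energies in the gas phase; reaction energies are differences between the reactant and the product, each at its lowest located minimum. For this step the calculation gives a reaction energy of -42.3 kcal/mol at M06-2X/def2-TZVP and of -48.0 kcal/mol at ωB97M-V/def2-TZVP: the reaction energy shifts by -5.7 kcal/mol. Among the 133 steps counted for this class, the same change of level shifts the reaction energy by -5.8 kcal/mol in the median, by -6.5 kcal/mol to -5.1 kcal/mol in eight of ten; this step is among those counted and lies inside that span. On a further step of the class, the class's rule gives its reaction energy at ωB97M-V/def2-TZVP as the one at M06-2X/def2-TZVP less 5.8 kcal/mol, usually to within 0.7 kcal/mol, that span's farthest reach from its median; such a margin covers the move from one level to the other and says nothing of the error left at the second. For this step the rule yields -42.3 kcal/mol less 5.8 kcal/mol, that is -48.1 kcal/mol, against -48.0 kcal/mol at ωB97M-V/def2-TZVP, 0.1 kcal/mol away, inside the margin.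

How often such an estimate holds was counted on some computed cases of the class; for further cases it may hold less often.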